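The bonds to be made and broken in `C[C:6]([CH3:3])=[CH:4]/[CH:1]=[N:7]/C(F)F>>C[C:6](=[CH2:3])/[CH:4]=[CH:1]\[NH:7]C(F)F` are H3-N7, which forms, and H3-C3, which breaks. As drawn, from left to right, this step is a [1,5] sigmatropic shift of hydrogen from a methyl group, cis to the imine carbon and facing the lone pair of nitrogen, to the nitrogen of a 1-azadiene, giving a dienamine. In the reactant, C6 bears two methyl groups, one of them C3 with H3 on it, and a double bond to C4. C4 and C1 each carry one hydrogen and are joined by a single bond; C1 is double-bonded to N7, whose substituent is a difluoromethyl group. Along the chain, C3-C6 rises to a double bond, C6-C4 drops to a single bond, C4-C1 rises to a double bond, and C1-N7 drops to a single bond. New in the product are a methylene end at C3, an N-H bond at N7, and C6 and N7 standing cis across C4-C1. Electronic energies in the gas phase, barriers from the reactant at its lowest located minimum; both levels on geometries from B3LYP-D3(BJ)/def2-SVP. 27.3 kcal/mol at B3LYP-D3(BJ)/def2-SVP, 29.5 kcal/mol at B3LYP-D3(BJ)/def2-TZVP: this step's barrier moves by +2.2 kcal/mol between the two. Of its class 193 steps are computed alike: for them that move has a median of +1.8 kcal/mol, and eight of ten lie between +1.5 kcal/mol and +2.7 kcal/mol: this step lies inside that span. What carries over to a next step computed alike is the barrier at B3LYP-D3(BJ)/def2-SVP plus the class's median, with an allowance of 0.9 kcal/mol, as an estimate of the barrier at B3LYP-D3(BJ)/def2-TZVP: in the class itself that held for eight of ten or more of the steps. Taken as it is, this step's barrier at B3LYP-D3(BJ)/def2-SVP misses the one at B3LYP-D3(BJ)/def2-TZVP by 2.2 kcal/mol; with the median added the sum reads 29.1 kcal/mol and misses by 0.4 kcal/mol: within the allowance. The 193 steps counted include this step.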